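The bonds to make and break stand in `CC(C)[C:10]1=[CH:2][CH2:1][CH:6]=[C:7](C)[CH2:5]1>>CC(C)[c:10]1[cH:2][cH:1][cH:6][c:7](C)[cH:5]1.[H][H]`: H1-H5 forms, H1-C1 breaks and C5-H5 breaks. As drawn, from left to right, this step is a loss of dihydrogen from a cyclohexa-1,4-diene to an arene.

On the left stands one molecule, `C[C:7]1=[CH:6][CH2:1][CH:2]=[C:10](C(C)C)[CH2:5]1`, a six-membered carbon ring with two drawn double bonds, C10-C2 and C6-C7. The two ring carbons that give up hydrogen are C1 and C5, and they stand opposite each other in the ring. C1 carries H1 and a second hydrogen, and its ring neighbours C2 and C6 carry one hydrogen each. C5 carries H5 and a second hydrogen, and its ring neighbours are C10, which bears an isopropyl group, and C7, which bears a methyl group. On the right stand two molecules. One is `C[c:7]1[cH:6][cH:1][cH:2][c:10](C(C)C)[cH:5]1`, a benzene ring in which C1 and C5 have one hydrogen each. The other is `[H][H]`, dihydrogen, built from H1 and H5, one hydrogen from each of the two ring carbons. In the product ring, C1-C2, C1-C6, C7-C5 and C5-C10 gain double-bond character, and C10-C2 and C6-C7 become bonds of the arene ring like the others.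

The geometries come from B3LYP-D3(BJ)/def2-SVP and stay the same at both levels; a reaction energy is the difference between the separate, relaxed molecules of the two sides; the comparison is of electronic energies in the gas phase. This step's reaction energy reads -0.3 kcal/mol at B3LYP-D3(BJ)/def2-SVP and -2.2 kcal/mol at B3LYP-D3(BJ)/def2-TZVP: the reaction energy shifts by -1.9 kcal/mol. In this class, with 117 steps counted, the shift has a median of -1.9 kcal/mol, eight of ten from -2.1 kcal/mol to -1.6 kcal/mol; among those counted, this step lies inside that span. Given a further step of the class, the reaction energy at B3LYP-D3(BJ)/def2-TZVP is estimated as the one at B3LYP-D3(BJ)/def2-SVP less 1.9 kcal/mol; 0.3 kcal/mol is the margin, that span's farthest reach from its median; such a margin covers the move from one level to the other and says nothing of the error left at the second. Worked on this step, -0.3 kcal/mol less 1.9 kcal/mol makes -2.2 kcal/mol: the value at B3LYP-D3(BJ)/def2-TZVP, to the tenth. For steps of this kind the more reliable ωB97M-V/def2-TZVP puts the reaction energy about 5 kcal/mol higher than B3LYP-D3(BJ)/def2-TZVP does, which would make it about +3 kcal/mol for this step. In electronic energy the step is therefore uphill, not downhill.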